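The hydrogen member: `[CH:7]#[N+:6][O-:9].O=C(c1ccco1)[CH:1]=[CH2:8]>>O=C(c1ccco1)[C@H:1]1[CH:7]=[N:6][O:9][CH2:8]1`

The chloro member: `Cl[C:7]#[N+:6][O-:9].O=C(c1ccco1)[CH:1]=[CH2:8]>>O=C(c1ccco1)[C@@H:1]1[C:7](Cl)=[N:6][O:9][CH2:8]1`

Each of the two reactions drawn here, read from left to right, is a 1,3-dipolar cycloaddition of a nitrile oxide to an alkene.

One swap separates the two: the hydrogen member has a hydrogen on C7 of the nitrile oxide, and the chloro member has a chlorine there. Nothing else differs between the two starting pairs. So the changed group is directly on a reacting atom: C7 gains a bond in both reactions.

In the nitrile oxide, C7 is triple-bonded to N6. N6 has a formal positive charge and is bonded to O9, which has a formal negative charge. The partner, the same in both members, is a vinyl ketone. C1-C8 is its alkene double bond, with C8 a methylene end and C1 bonded to the carbonyl carbon. The carbonyl carbon also bears a furan ring, attached through the ring carbon next to the ring oxygen.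

Two bonds form in each reaction: C7-C1 and O9-C8. No bond breaks as drawn. C1-C8 drops to a single bond, and C7-N6 goes from triple to double.

The products are five-membered rings running C1, C7, N6, O9, C8, with the furyl ketone on C1. The chlorine of the chloro member's product stays on C7, now a ring carbon double-bonded to N6.

The barriers are told in electronic energy, in the gas phase; both levels are asked on one set of geometries, optimised at B3LYP-D3(BJ)/def2-SVP; which barrier is the lower is said only for gaps over 1.0 kcal/mol; both members' barriers are counted from the separated molecules. For the hydrogen member the barrier at M06-2X/def2-TZVP is 14.5 kcal/mol, for the chloro member it is 10.1 kcal/mol; between the two lies a gap of 4.4 kcal/mol, the chloro member being the lower. The barriers at ωB97M-V/def2-TZVP are 12.1 kcal/mol for the hydrogen member and 6.7 kcal/mol for the chloro member; the chloro member's is the lower by 5.4 kcal/mol. Set against M06-2X/def2-TZVP, ωB97M-V/def2-TZVP moves the hydrogen member's barrier by -2.4 kcal/mol and the chloro member's by -3.4 kcal/mol; the chloro member's barrier less the hydrogen member's makes a gap of -4.4 kcal/mol before the change and of -5.4 kcal/mol after, a move of 1.0 kcal/mol. Over 865 counted pairs, made of 961 reactions of this class, barriers move by 3.1 kcal/mol in the median, gaps by 0.2 kcal/mol, each taken without its sign; in eight of ten pairs the gap moves by 0.6 kcal/mol at most; among the 479 pairs with a called gap at M06-2X/def2-TZVP the order is the same at ωB97M-V/def2-TZVP for 462, the other way round for none and too close to call for 17; the count holds this pair too. For a further pair of this class, what the gap is at M06-2X/def2-TZVP serves as the estimate at ωB97M-V/def2-TZVP, and 0.6 kcal/mol is what eight of ten keep within; a single barrier is another matter: its median move, 3.1 kcal/mol, is at least twice the gap's, 0.2 kcal/mol; what is counted is how the change of level carries through a pair, not the error of either level. This pair's own move of the gap, 1.0 kcal/mol, lies beyond the 0.6 kcal/mol of eight in ten; the order of the two holds, with the chloro member the lower at M06-2X/def2-TZVP as at ωB97M-V/def2-TZVP.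

How often such an estimate holds was counted on some computed cases of the class; for further cases it may hold less often.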